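`O=C[C:7]([CH:4]=[CH2:9])=[CH2:2].c1cc(C[CH:6]=[O:3])ccn1`

On the board we have a formyl group on C7, with the methylene end C2 and the vinyl carbon C4 next to it, and a pyridylmethyl group on the aldehyde carbon C6: `O=C[C:7]([CH:4]=[CH2:9])=[CH2:2].c1cc(C[CH:6]=[O:3])ccn1>>O=C[C:7]1=[CH:4][CH2:9][O:3][C@@H:6](Cc2ccncc2)[CH2:2]1`. C4 leads on to the methylene end C9, and O3 sits on C6. We need C2-C6 and C9-O3 to form, and a six-membered ring closes. As drawn, C7-C4 rises to a double bond, while C2-C7, C4-C9 and C6-O3 each drop to a single bond. The step drawn here, read from left to right, is a hetero-Diels-Alder reaction of a diene with a heterodienophile. The transition state we are looking at is exo, and its reacting atoms form a ring of six.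

What would we guess from the drawing alone? The forecaster reasoned that the formyl group would lower the frontier orbitals of the diene. It thought the aldehyde would be electron-poor at carbon and only weakly nucleophilic at oxygen. It expected that neither a normal nor an inverse electron demand would get much help. The forecaster reasoned that no acid would be there to activate the carbonyl. For the overall energy, the forecaster reasoned that two pi bonds would be traded for two sigma bonds, and it thought one new bond would be a strong carbon-oxygen bond. It expected the carbonyl pi bond given up to be strong as well, and it expected the product to keep only part of the diene's conjugation. The forecaster concluded that the step would run downhill, and it thought the drop would be smaller than in an all-carbon case.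

Now we need an energy. The setting, unless another is named: electronic energy, ωB97M-V/def2-TZVP//B3LYP-D3(BJ)/def2-SVP, the gas phase, with a barrier measured from the separated molecules. The saddle point stands at a barrier of 23.1 kcal/mol at ωB97M-V/def2-TZVP//B3LYP-D3(BJ)/def2-SVP in the gas phase, in electronic energy, above the separated molecules. The blind forecast of 29.0 kcal/mol for the barrier in electronic energy above the separated molecules at ωB97M-V/def2-TZVP//B3LYP-D3(BJ)/def2-SVP in the gas phase was 5.9 kcal/mol too high.

Let us walk through the kinds of energy for this one saddle point. Zero-point energy comes in first, and we write down a barrier of 25.1 kcal/mol at ωB97M-V/def2-TZVP//B3LYP-D3(BJ)/def2-SVP in the gas phase, in electronic energy with zero-point energy, above the separated molecules. Enthalpy is next, with a barrier of 24.2 kcal/mol at ωB97M-V/def2-TZVP//B3LYP-D3(BJ)/def2-SVP in the gas phase, in enthalpy, above the separated molecules. The free energy of activation is the free-energy difference between the saddle point and the separated molecules, the quantity that governs the rate of the step. Its first form is a barrier of 38.8 kcal/mol at ωB97M-V/def2-TZVP//B3LYP-D3(BJ)/def2-SVP in the gas phase, in free energy (harmonic, 1 atm), above the separated molecules. Changing the standard state, we come to a barrier of 36.9 kcal/mol at ωB97M-V/def2-TZVP//B3LYP-D3(BJ)/def2-SVP in the gas phase, in free energy (harmonic, 1 M), above the separated molecules. A different treatment of the low modes brings a barrier of 37.7 kcal/mol at ωB97M-V/def2-TZVP//B3LYP-D3(BJ)/def2-SVP in the gas phase, in free energy (low modes after Grimme, 1 M), above the separated molecules.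

Next we keep the geometries and change the level: with the saddle point and the minima on both sides kept as optimised at B3LYP-D3(BJ)/def2-SVP, the barrier in electronic energy above the separated molecules in the gas phase comes to 17.1 kcal/mol at B3LYP-D3(BJ)/def2-SVP, 15.8 kcal/mol at B3LYP-D3(BJ)/6-31G(d), 21.6 kcal/mol at M06-2X/6-311+G(d,p), 22.2 kcal/mol at ωB97X-D/6-311+G(d,p) and 23.1 kcal/mol at ωB97M-V/def2-TZVP.

Solvent comes last on our list. For toluene, going from the gas phase to the SMD (solvation model based on density) continuum model of toluene at B3LYP-D3(BJ)/def2-SVP, in electronic energy, raises the barrier, counted from the separated molecules, by 1.1 kcal/mol. For acetonitrile, going from the gas phase to the SMD (solvation model based on density) continuum model of acetonitrile at B3LYP-D3(BJ)/def2-SVP, in electronic energy, raises the barrier, counted from the separated molecules, by 2.2 kcal/mol.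

Where does the step lead? We reach a reaction energy of -33.3 kcal/mol at ωB97M-V/def2-TZVP//B3LYP-D3(BJ)/def2-SVP in the gas phase, in electronic energy, between the separate, relaxed molecules of the two sides. The blind forecast of -18.0 kcal/mol for the reaction energy in electronic energy between the separate, relaxed molecules of the two sides at ωB97M-V/def2-TZVP//B3LYP-D3(BJ)/def2-SVP in the gas phase was 15.3 kcal/mol too high. The path has a reaction energy of -27.3 kcal/mol at ωB97M-V/def2-TZVP//B3LYP-D3(BJ)/def2-SVP in the gas phase, in electronic energy, between the minima at the two ends of the path.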